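Let us put the step on the board and read it slowly: `C[CH:6]([OH:1])[C:5]1(C)O[CH2:2]1>>C[CH:6]1[CH2:2]O[C:5]1(C)[OH:1]`. The forecaster thought of one concerted exchange of two sigma bonds across four centers. No atom would ever be free along the way.

We can read the parts of that idea off the drawing. On the left we have a three-membered ring made of C5, C2 and an oxygen. C5 also carries a methyl group and is joined to C6 outside the ring. C6 carries a methyl group and the hydroxyl oxygen O1. On the right the ring has four members: C6, C2, the ring oxygen and C5. C5 now carries O1 and its methyl group. The ring oxygen keeps its two carbon neighbours on both sides. So C5-C2 breaks and C6-O1 breaks, while C6-C2 forms and C5-O1 forms.

What did this drawing say to the forecaster? It reasoned that such a double shift would be expensive in itself. A square-like passage with partial bonds should cost energy, and two sigma bonds would have to reorganize at once. Some relief should come from polarization. C5 should bear positive character as O1 approaches as a nucleophile. C6 should tolerate a transient electron deficiency as O1 leaves. The three-membered ring should help C5-C2 to loosen. The forecaster judged that the four-membered product would offer a limited driving force, and it concluded that the transition state should sit near the middle of the path. The forecaster guessed a figure for the barrier from these considerations, and it guessed a stretched length for C5-C2 and another for C6-O1.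

Now we turn to the calculation. For the energies we agree on one convention: unless something else is named, an energy here is an electronic energy at ωB97M-V/def2-TZVP on geometries from B3LYP-D3(BJ)/def2-SVP in the gas phase, and a barrier is counted from the minimum at the reactant end of the path. How high is the pass? The calculation gives a 98.7 kcal/mol barrier in electronic energy above the minimum at the reactant end of the path at ωB97M-V/def2-TZVP//B3LYP-D3(BJ)/def2-SVP in the gas phase. The blind forecast of 55.0 kcal/mol for the barrier in electronic energy above the minimum at the reactant end of the path at ωB97M-V/def2-TZVP//B3LYP-D3(BJ)/def2-SVP in the gas phase came out 43.7 kcal/mol too low. We write beside it a -9.7 kcal/mol reaction energy in electronic energy between the minima at the two ends of the path at ωB97M-V/def2-TZVP//B3LYP-D3(BJ)/def2-SVP in the gas phase.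

Next we look at the saddle point itself. It has a single imaginary frequency of 803i cm-1, and the path has a single stage.

Let us take the bonds one at a time. The carbon-carbon bond goes from a C5-C2 distance of 1.47 Å at the reactant end of the path to a C5-C2 distance of 1.95 Å at the transition state. The forecast of 2.05 Å for C5-C2 came out 0.10 Å too long, which counts as a hit. The bond from C6 to the hydroxyl oxygen goes from a C6-O1 distance of 1.42 Å at the reactant end of the path to a C6-O1 distance of 2.03 Å at the transition state. The forecast of 1.90 Å for C6-O1 came out 0.13 Å too short, which counts as a hit. The two bonds that form show a C6-C2 distance of 2.32 Å and a C5-O1 distance of 1.99 Å. The path ends with a C6-C2 distance of 1.54 Å at the product end of the path and a C5-O1 distance of 1.39 Å.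

How far has each bond come? We need a scale for that on the board: bond orders are Wiberg bond orders in the IAO basis and charges are IAO charges, at B3LYP-D3(BJ)/def2-SVP. For the two bonds that break, C5-C2 has covered 73% of the way to its product bond order at the transition state, and C6-O1 has covered 69% of the way to its product bond order. For the two bonds that form, C6-C2 has covered 31% of the way to its product bond order, and C5-O1 has covered 30% of the way to its product bond order. Looking at the breaking pair once more, the bond order of C5-C2 at the transition state, 0.27, is smaller than that of C6-O1, 0.33. Along the reaction coordinate we note that along the path C5-C2 and C6-O1 change together. On average the four forming and breaking bonds stand at 51% of their change in bond order at the transition state. The blind forecast that the transition state would be central holds: the transition state is central.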